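What happens to the atoms in this step, and how much does its barrier depend on the kind of calculation?

Start with the groups that sit on the reacting atoms, and read them off the reaction as drawn: `Fc1ccccc1[C:7]#[N+:1][S-:4].C[C:9]#[C:2]CO>>C[c:9]1[s:4][n:1][c:7](-c2ccccc2F)[c:2]1CO`. The step drawn here, read from left to right, is a 1,3-dipolar cycloaddition of a nitrile sulfide to an alkyne. Take the left-hand molecule, `Fc1ccccc1[C:7]#[N+:1][S-:4]`, along its chain of three atoms: C7, N1 and S4. C7 carries a fluorophenyl group, with the fluorine on the ring carbon next to the one bonded to C7. N1 bears the formal positive charge and S4 the formal negative charge, and S4 is bonded to N1 alone. C7-N1 is drawn as a triple bond.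

The other molecule, the alkyne `C[C:9]#[C:2]CO`, has a triple bond, C2-C9, between two carbons that carry different groups. C9 bears a methyl group and C2 bears a hydroxymethyl group, whose oxygen takes no part in the bonds that change. Neither alkyne carbon carries a hydrogen.

Now look at the bonds. Two bonds form in this step. C7-C2 forms between the carbon end of the three-atom chain and the alkyne carbon with the hydroxymethyl group. S4-C9 forms between the sulfur end of that chain and the alkyne carbon with the methyl group. C7-N1 drops in bond order from its drawn triple bond. C2-C9 drops in bond order from its drawn triple bond as well. Both stand in the ring on the right-hand side.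

The product, `C[c:9]1[s:4][n:1][c:7](-c2ccccc2F)[c:2]1CO`, is neutral and holds a new five-membered ring of three carbons, one nitrogen and one sulfur. In it C9 bears the methyl group, C2 the hydroxymethyl group and C7 the fluorophenyl group.

Both barriers are electronic energies in the gas phase, counted from the separated molecules, on geometries from B3LYP-D3(BJ)/def2-SVP. The barrier of this step: 14.5 kcal/mol at M06-2X/def2-TZVP; 12.2 kcal/mol at ωB97M-V/def2-TZVP; the move, -2.3 kcal/mol. That move has a median of -1.8 kcal/mol in its class (322 steps computed alike) and runs from -2.5 kcal/mol to -1.2 kcal/mol in eight of ten: this step lies inside that span. A next step of this class computed alike: its barrier at M06-2X/def2-TZVP plus the class's median, give or take 0.7 kcal/mol, is what to expect at ωB97M-V/def2-TZVP: it held in eight of ten or more of these steps. For this step the sum is 12.7 kcal/mol and the barrier at ωB97M-V/def2-TZVP 12.2 kcal/mol: 0.5 kcal/mol apart, within the allowance; taken as it is, the barrier at M06-2X/def2-TZVP misses that at ωB97M-V/def2-TZVP by 2.3 kcal/mol; this step is one of the 322 steps counted.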